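At the reactant end of the path, before any bond has started to change, what stands there? Two separate molecules, and their drawing carries the whole step: `COC(=O)C[N+:9](=[CH2:1])[O-:5].FC(F)(F)[C:6]#[CH:7]>>COC(=O)C[N:9]1[CH2:1][CH:7]=[C:6](C(F)(F)F)[O:5]1`.

As drawn, from left to right, this step is a 1,3-dipolar cycloaddition of a nitrone to an alkyne.

What does the left-hand molecule offer? Its reacting part is a chain of three atoms: C1, N9 and O5. C1 is a methylene end, joined by a double bond to N9. N9 carries a formal positive charge. O5 hangs on N9 by a single bond and carries a formal negative charge.

What else sits on these atoms? C1 has its two hydrogens and nothing beyond them, and O5 has no other partner. N9 has a third group: a methylene carbon that links it to an ester group, a methyl ester. That ester group therefore stands one carbon away from N9, outside the reacting chain.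

And the other molecule? Here C6 and C7 are joined by a triple bond. C6 bears the trifluoromethyl group. C7 bears one hydrogen and is the open end of the alkyne.

Which atoms meet? Two new bonds form: C1-C7 and O5-C6. The methylene end of the nitrone thus goes to the hydrogen-bearing carbon of the alkyne, and the oxygen goes to the carbon with the trifluoromethyl group.

What becomes of the bonds already there? C1-N9 drops to a single bond. C7-C6 drops to a double bond. The link between N9 and O5 is drawn as a single bond on both sides.

What does the product look like as drawn? It has one ring of five atoms, running N9, C1, C7, C6, O5 and back to N9. Its one double bond lies between C7 and C6, with the trifluoromethyl group on C6 and the hydrogen on C7. C1 is a methylene carbon again, now within the ring. N9 keeps its side chain with the ester group, and the formal charges are gone.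

What lies on the way there? The path passes a saddle point, and at that point the reacting atoms C1, N9, O5, C6 and C7 form a ring of five atoms.

How far a bond has come means the share that it has made of its change in Wiberg bond order between the path's two ends; energies are electronic, at B3LYP-D3(BJ)/def2-SVP, in the gas phase, counted from the complex of the two partners. The barrier comes to 8.5 kcal/mol, the reaction energy to -51.2 kcal/mol. The saddle point in numbers: C1-C7 2.24 Å (bond order 0.32) and O5-C6 2.13 Å (bond order 0.28). There the two forming bonds have come 28% of their way on the mean; in its class, 223 steps computed alike, the median is 31% and eight of ten lie between 28% and 33%: this step lies at the lower edge of that span, within a point of its end. These steps split at their median reaction energy, -43.3 kcal/mol: the more downhill half has its saddle points at a median of 29%, the other half at 32%: in this class the bonds have come less far at the saddle points of the more downhill steps; this step is of the more downhill half. Beside two other classes computed alike, from the most downhill on, each with its median reaction energy and the median of how far the bonds have come at its saddle points: this step's own class, 223 steps: -43.3 kcal/mol, 31%; 94 steps of the kind a six-electron ring closure of a dienylketene to a cyclohexa-2,4-dienone: -28.2 kcal/mol, 28%; 158 steps of the kind a loss of carbon monoxide from a furan-2,3-dione to an alpha-oxoketene: +18.8 kcal/mol, 69%. On a next step of this step's class allow for 3 points to either side of the class's median: eight of ten or more of its steps lie within that; less far the more downhill that next step is.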